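`CCC[CH-:1][S@@+:4](C)[C:3](C)(C)[CH3:8]>>CCC[CH2:1][S:4]C.C[C:3](C)=[CH2:8]`

`C[S@+:4]([CH-:1]c1ccco1)[C:3](C)(C)[CH3:8]>>C[S:4][CH2:1]c1ccco1.C[C:3](C)=[CH2:8]`

As drawn, from left to right, either reaction is an alpha',beta elimination of a free sulfonium ylide over five centres, the ylide carbon taking the beta hydrogen, giving an alkene and a sulfide.

In the propyl member and the 2-furyl member alike, the sulfur S4 carries a formal plus charge and holds three carbons: a methyl group, the quaternary carbon C3 of a tert-butyl group, and C1, which carries a formal minus charge and one hydrogen. C8 is one of the three methyl carbons on C3, and H8 is one of the hydrogens on C8. The same bonds change in both reactions: H8-C1 forms, H8-C8 breaks and C3-S4 breaks, while C8-C3 rises to a double bond. The one group that differs stands on C1, the atom that takes the new bond to H8. In the propyl member it is a straight chain of three carbons. In the 2-furyl member it is a ring of four carbons and one oxygen, joined through a ring carbon next to the oxygen. Each reaction gives a neutral sulfide in which S4 keeps its methyl group and C1, now a methylene carbon that still bears the group. The second product of both is isobutene, built on C3 and C8.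

Which barrier is the lower is said only for gaps over 1.0 kcal/mol; one set of geometries, from B3LYP-D3(BJ)/def2-SVP, serves both kinds of energy, and the harmonic frequencies come from there too; the two barriers have the same kind of zero: the reactant at its lowest located minimum; the barriers are given at B3LYP-D3(BJ)/def2-SVP, in the gas phase, all of them; for the free energies every molecule counts as an ideal gas at 1 atm and 298.15 K.

The propyl member's barrier stands at 9.2 kcal/mol and the 2-furyl member's at 14.1 kcal/mol in electronic energy; the propyl member's is the lower by 4.9 kcal/mol.

In free energy, the propyl member has a barrier of 7.0 kcal/mol and the 2-furyl member one of 11.5 kcal/mol; the gap is 4.5 kcal/mol, and the lower barrier is the propyl member's.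

Between electronic energy and free energy the two barriers move by -2.2 kcal/mol (the propyl member) and -2.6 kcal/mol (the 2-furyl member); with its sign, as the 2-furyl member's barrier less the propyl member's, the gap reads +4.9 kcal/mol and then +4.5 kcal/mol: a move of 0.4 kcal/mol.

Taking the counted pairs of the class together, 51 pairs of 49 reactions, the sizes of the moves have these medians: 2.2 kcal/mol for a barrier, 0.3 kcal/mol for a gap; for eight of ten gaps the move is 0.7 kcal/mol or less; of the 17 pairs with a called gap in electronic energy the order is the same in free energy for 13, the other way round for none and too close to call for 4; this pair is among those counted.

Where a further pair of the class comes in, take the gap in electronic energy as the estimate of the gap in free energy, usually to within 0.7 kcal/mol; a single barrier is another matter: its median move, 2.2 kcal/mol, is at least twice the gap's, 0.3 kcal/mol; these numbers leave aside how near the harmonic treatment comes to the truth.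

This pair's own move of the gap, 0.4 kcal/mol, lies within the 0.7 kcal/mol that covers eight cases of ten; the propyl member has the lower barrier in electronic energy and in free energy alike: the order holds.

How often such an estimate holds was counted on some computed cases of the class; for further cases it may hold less often.

On the same geometries the more reliable ωB97M-V/def2-TZVP gives electronic barriers of 18.9 kcal/mol for the propyl member and 23.7 kcal/mol for the 2-furyl member.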